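Which bonds have to be made, and which broken, in `[CH:1]#[N+:5][NH-:2].C1C[C:6](=[O:7])C1>>C1C[C:6]2(C1)[NH:2][N:5]=[CH:1][O:7]2`?

The step drawn here, read from left to right, is a 1,3-dipolar cycloaddition of a nitrile imine to a carbonyl group.

Two bonds form: C1-O7 and N2-C6. No pair of atoms comes apart in the drawing. C1-N5 drops to a double bond, and O7-C6 drops to a single bond. N5-N2 is drawn as a single bond on both sides of the arrow.

Which molecule brings which atoms? The nitrile imine `[CH:1]#[N+:5][NH-:2]` is a chain of three heavy atoms, C1, N5 and N2. C1 is its carbon end: it bears one hydrogen and is triply bonded to N5. N5 is the middle atom, with a formal positive charge and no hydrogen. N2 is the nitrogen end, with one hydrogen and a formal negative charge. The partner `[O:7]=[C:6]1CCC1` is cyclobutanone, a four-membered ring of carbon atoms. C6 is the ring carbon of the carbonyl group and is double-bonded to O7. Three methylene groups complete the ring, and two of them flank C6.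

What sits at the reacting atoms besides these? On the chain, the two hydrogens at C1 and N2 are the sole substituents. At C6, the two flanking methylene groups are the sole substituents, and O7 bears nothing further.

Which end meets which? The carbon end C1 meets the oxygen O7, and the nitrogen end N2 meets the carbonyl carbon C6. At the saddle point the reacting atoms C1, N5, N2, C6 and O7 form a ring of five atoms.

What is new in the product `[CH:1]1=[N:5][NH:2][C:6]2(CCC2)[O:7]1`? It has a five-membered ring holding one oxygen, two nitrogens and two carbons, and it carries no formal charge. C6 is now a spiro carbon, shared by this ring and the four-membered ring.

Counted from the separated molecules; in this class two molecules meet at the saddle point; all at B3LYP-D3(BJ)/def2-SVP, geometries and harmonic frequencies too, as ideal gases at 298.15 K and 1 atm each. A Gibbs free energy of activation adds to the electronic barrier the changes in zero-point energy, thermal enthalpy and, times minus the temperature, entropy. This reaction's barrier: 7.9 kcal/mol in electronic energy, 22.1 kcal/mol in free energy; the correction is +14.2 kcal/mol. The entropy term alone comes to +13.4 kcal/mol: at the saddle point two molecules move as one unit, and free motion has turned into vibration. 39 reactions of the class are counted: their median correction is +13.7 kcal/mol, and four of five run from +12.8 kcal/mol to +14.8 kcal/mol; here it lies inside that range. For a further reaction of the class: its electronic barrier plus 13.7 kcal/mol, margin 1.1 kcal/mol: enough in at least four of five counted reactions. Here: 21.6 kcal/mol by the sum, 22.1 kcal/mol by the calculation: 0.5 kcal/mol apart, inside the margin.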